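Take the bonds in `COC(=O)[C@H:4]1[CH2:6][C:7](=O)[N:8]1C>>COC(=O)[CH:4]=[CH2:6].C[N:8]=[C:7]=O`: C6-C7 breaks, C4-N8 breaks, C6-C4 rises to a double bond and N8-C7 rises to a double bond. The reactant `COC(=O)[C@H]1CC(=O)N1C` gives two products, `C=CC(=O)OC` and `CN=C=O`. The step drawn here, read from left to right, is a [2+2] cycloreversion of a beta-lactam to an alkene and an isocyanate.

The reactant is drawn with a four-membered ring. Walking round it from the carbon that carries the ester, the atoms are C4, C6, C7 and N8, and N8 is bonded back to C4. C4 carries one hydrogen and the methyl ester group, attached through the ester's carbonyl carbon, and it is the one stereocentre drawn in the molecule. C6 is a methylene carbon with two hydrogens and no other group. C7 is the ring's carbonyl carbon, with its oxygen doubly bonded. N8 is the ring nitrogen and carries a methyl group. C7 and N8 are the amide unit of the ring.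

The two bonds that break, C6-C7 and C4-N8, share no atom. Cutting both leaves two fragments of two ring atoms each: C4 with C6, and C7 with N8.

The fragment with C4 and C6 is the alkene. C6-C4 rises to a double bond, and C6 ends as the terminal methylene carbon of the product. C4 keeps its hydrogen and the ester group, and the new double bond stands right next to the ester's carbonyl carbon. The stereocentre drawn at C4 is gone in this product.

The fragment with C7 and N8 is the isocyanate. N8-C7 rises to a double bond. C7 keeps its oxygen and now sits between nitrogen and oxygen, with a double bond to each. N8 keeps its methyl group. The ester group comes through with its own bonds as drawn in the reactant. So the atoms to follow along the path are C4, C6, C7 and N8.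

At B3LYP-D3(BJ)/def2-SVP in the gas phase: electronic energies, counted from the minimum at the reactant end of the path; a bond's progress is the share made of its change in Wiberg bond order between the path's two ends. The step has a barrier of 55.8 kcal/mol and a reaction energy of +9.6 kcal/mol. The saddle point in numbers: C6-C7 1.88 Å (bond order 0.46) and C4-N8 2.26 Å (bond order 0.19). 66%: so far, on the mean, the two breaking bonds have come at the saddle point; over 34 steps of the class, computed alike, the median is 66%, and the middle eight tenths run from 55% to 66%: this step lies at the upper edge of that span. Halved at the median of their reaction energies, +13.8 kcal/mol, these steps show a median of 62% at the saddle points of the less uphill half and of 66% in the other half: in this class the two halves do not part clearly; this step is of the less uphill half. Over 87 classes computed alike the classes' saddle points lie at a median of 27% in the most downhill third of the classes, by their median reaction energies (-107.9 kcal/mol to -31.5 kcal/mol), of 39% in the middle third and of 51% in the third at the uphill end (-9.5 kcal/mol to +39.7 kcal/mol); this step's class, at +13.8 kcal/mol, stands in the last third; for related steps textbooks know this direction, the more downhill the earlier the saddle point, as the Hammond postulate. Of every 100 steps of this step's class 0 have the bond in C6-C7's place further along at the saddle point, 94 the one in C4-N8's place, and in 6 the two are level or no call can be made; in this step C4-N8 is the further along.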